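Hand a bench chemist this drawing and nothing else, and you have the forecaster's position. It could see the two structures, the bonds marked as changing, the level and the medium. It could see no energy, no distance and no bond order from the calculation.

The step as drawn is `COC(=O)CC/[C:9]([CH2:5]CC(=O)OC)=[O+:7]/[O-:1]>>COC(=O)CC/[C:9](=[CH:5]\CC(=O)OC)[O:7][OH:1]`. As drawn, from left to right, this step is a 1,4-shift of a hydrogen from the syn alkyl group of a carbonyl oxide to its end oxygen.

Read the left side first. C9 is double-bonded to O7, O7 carries the formal positive charge, and O1 hangs on O7 with the formal negative charge. C5 is joined to C9 and carries H5. Each of the two carbons also bears a chain that ends in an ester group. On the right side the former H5 sits on O1, and the two oxygens are still joined to each other. H5-C5 breaks and H5-O1 forms. C5-C9 rises to a double bond, and C9-O7 drops to a single bond.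

The forecaster reasoned that the two ester arms would be remote from H5. It expected them to exert only weak inductive effects, so the barrier should resemble that of a simple dialkyl case. The forecaster thought the hydrogen would cross a short distance inside a pre-organised ring, and it guessed its barrier on those grounds. At the top of the climb H5-C5 should be stretched well beyond a normal length, and H5-O1 should still be long. The forecaster expected H5-C5 to be slightly the longer of the two. It reasoned that both bonds would have changed to similar extents, so the transition state should be central.

Now for the energies. The level is ωB97M-V/def2-TZVP//B3LYP-D3(BJ)/def2-SVP in the gas phase and the energies are given in electronic energy, unless something else is named; a barrier is counted from the reactant at its lowest located minimum. Start with the two ends of the step, which come with a reaction energy of -18.4 kcal/mol in electronic energy between the separate, relaxed molecules of the two sides at ωB97M-V/def2-TZVP//B3LYP-D3(BJ)/def2-SVP in the gas phase. Then comes the height of the pass between them. On the geometries optimised at B3LYP-D3(BJ)/def2-SVP, the saddle point's and those of the minima on both sides, the barrier in electronic energy above the reactant at its lowest located minimum in the gas phase comes to 16.3 kcal/mol at B3LYP-D3(BJ)/def2-SVP, 18.7 kcal/mol at B3LYP-D3(BJ)/6-31G(d), 17.7 kcal/mol at B3LYP-D3(BJ)/def2-TZVP, 15.5 kcal/mol at PBE0-D3(BJ)/def2-TZVP and 16.7 kcal/mol at ωB97M-V/def2-TZVP. The blind forecast of 17.0 kcal/mol for the barrier in electronic energy above the reactant at its lowest located minimum at ωB97M-V/def2-TZVP//B3LYP-D3(BJ)/def2-SVP in the gas phase was 0.3 kcal/mol too high, which counts as a hit.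

A synthetic chemist will also ask about the medium. Going from the gas phase to a conductor-like polarizable continuum model of acetonitrile at B3LYP-D3(BJ)/def2-SVP, in electronic energy, raises the barrier, counted from the reactant at its lowest located minimum, by 1.9 kcal/mol. Going from the gas phase to the SMD (solvation model based on density) continuum model of acetonitrile at B3LYP-D3(BJ)/def2-SVP, in electronic energy, raises the barrier, counted from the reactant at its lowest located minimum, by 1.1 kcal/mol. Going from the gas phase to a conductor-like polarizable continuum model of toluene at B3LYP-D3(BJ)/def2-SVP, in electronic energy, moves the barrier, counted from the reactant at its lowest located minimum, by 1.0 kcal/mol, which counts as about the same. Going from the gas phase to the SMD (solvation model based on density) continuum model of toluene at B3LYP-D3(BJ)/def2-SVP, in electronic energy, moves the barrier, counted from the reactant at its lowest located minimum, by 0.5 kcal/mol, which counts as about the same.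

Back to the geometry, and to the bond the hydrogen gives up. The optimised structures have H5-C5 at 1.11 Å at the reactant end of the path and H5-C5 at 1.34 Å at the transition state. The forecast of 1.33 Å for H5-C5 was 0.01 Å too short, which counts as a hit. For the new bond, the calculation has H5-O1 at 0.97 Å at the product end of the path and H5-O1 at 1.36 Å at the transition state. The forecast of 1.27 Å for H5-O1 was 0.09 Å too short, which counts as a hit.

Lengths tell only part of the story, and bond orders and charges fill in the rest. By bond order is meant the Wiberg bond order in the IAO basis, by charge the IAO charge, at B3LYP-D3(BJ)/def2-SVP. The two bonds to the moving hydrogen carry a bond order of 0.37 for H5-O1 at the transition state and a bond order of 0.50 for H5-C5. The carbon frame shows a bond order of 1.31 for C5-C9 and a bond order of 1.32 for C9-O7. The moving hydrogen itself has 0.17 e on H5 at the reactant end of the path and 0.24 e on H5 at the transition state. The receiving oxygen has -0.47 e on O1 at the reactant end of the path and -0.40 e on O1 at the transition state.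

What remains is how far the change has gone at the top of the pass. H5-O1 has covered 41% of the way to its product bond order, and H5-C5 has covered 44% of the way to its product bond order. On average the two forming and breaking bonds stand at 43% of their change in bond order. The calculation also gives a synchronicity of 0.96 at the transition state. H5-C5 and H5-O1 are about equally far along at the transition state. Along the path the bonds change in one stage. The blind forecast that the transition state would be central holds: the transition state is central.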